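`CC[C:4](=[O:7])[C:9](C)(C)[B:1](C)C`

How high is the barrier in my boron ketone, and how much does that number depend on the level I use?

Start with the drawing. C9 carries two methyl groups and a boron atom, B1, and B1 carries two methyl groups of its own. C9 is also bonded to C4, the carbonyl carbon, which holds an ethyl group and a double bond to O7. The step as drawn is `CC[C:4](=[O:7])[C:9](C)(C)[B:1](C)C>>CC[C:4]([O:7][B:1](C)C)=[C:9](C)C`. The step drawn here, read from left to right, is a 1,3-shift of boron from carbon to oxygen in an alpha-boryl ketone.

Compare the two sides atom by atom. B1-O7 forms and B1-C9 breaks. C9-C4 rises to a double bond, and C4-O7 drops to a single bond. The methyl groups and the ethyl group stay on the same atoms on both sides.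

Now the open questions. How high above the reactant does the saddle point of this step lie, and how much energy separates the two ends? And what does each other level give for those numbers?

The saddle point and the minima on both sides were optimised at B3LYP-D3(BJ)/def2-SVP, and every other level is a single point on those geometries. Here the level is B3LYP-D3(BJ)/def2-SVP in the gas phase, energies are told in electronic energy and a barrier is measured from the reactant at its lowest located minimum, save where something else is named. The calculation places the step at a 10.4 kcal/mol barrier above the reactant at its lowest located minimum, in electronic energy at B3LYP-D3(BJ)/def2-SVP in the gas phase. Across the whole step comes a reaction energy that comes to -22.9 kcal/mol between the reactant and the product, each at its lowest located minimum, in electronic energy at B3LYP-D3(BJ)/def2-SVP in the gas phase.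

Now take the levels one at a time. The first single point changes the basis set alone. There the step has a 10.7 kcal/mol barrier above the reactant at its lowest located minimum, in electronic energy at B3LYP-D3(BJ)/6-31G(d)//B3LYP-D3(BJ)/def2-SVP in the gas phase. Next to that barrier stands a reaction energy that comes to -22.7 kcal/mol between the reactant and the product, each at its lowest located minimum, in electronic energy at B3LYP-D3(BJ)/6-31G(d)//B3LYP-D3(BJ)/def2-SVP in the gas phase. With B3LYP-D3(BJ)/def2-SVP as the reference, B3LYP-D3(BJ)/6-31G(d)//B3LYP-D3(BJ)/def2-SVP moves the barrier, counted from the reactant at its lowest located minimum, by no more than 0.3 kcal/mol, in electronic energy in the gas phase: the two values count as about the same.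

The last two single points change the functional as well, and they differ from each other in basis set. The first of these gives a 10.8 kcal/mol barrier above the reactant at its lowest located minimum, in electronic energy at M06-2X/6-311+G(d,p)//B3LYP-D3(BJ)/def2-SVP in the gas phase. Beside it stands a reaction energy that comes to -20.5 kcal/mol between the reactant and the product, each at its lowest located minimum, in electronic energy at M06-2X/6-311+G(d,p)//B3LYP-D3(BJ)/def2-SVP in the gas phase. With B3LYP-D3(BJ)/def2-SVP as the reference, M06-2X/6-311+G(d,p)//B3LYP-D3(BJ)/def2-SVP moves the barrier, counted from the reactant at its lowest located minimum, by no more than 0.4 kcal/mol, in electronic energy in the gas phase: the two values count as about the same.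

The other one gives a 7.9 kcal/mol barrier above the reactant at its lowest located minimum, in electronic energy at M06-2X/6-31G(d)//B3LYP-D3(BJ)/def2-SVP in the gas phase. Beside that barrier stands a reaction energy that comes to -22.7 kcal/mol between the reactant and the product, each at its lowest located minimum, in electronic energy at M06-2X/6-31G(d)//B3LYP-D3(BJ)/def2-SVP in the gas phase. With B3LYP-D3(BJ)/def2-SVP as the reference, M06-2X/6-31G(d)//B3LYP-D3(BJ)/def2-SVP gives a barrier, counted from the reactant at its lowest located minimum, that is 2.5 kcal/mol lower, in electronic energy in the gas phase.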